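What happens to this cycloaddition when the ethyl group on the alkyne is replaced by a trifluoromethyl group?

Let us begin with the drawings. The dipole `[CH2-:3]/[N+:4](C)=[CH:5]/C#N` is the same in both reactions: C3 is a methylene end, N4 carries a methyl group, and C5 carries a cyano group. Its partner is either `[CH:7]#[C:6]CC` or `[CH:7]#[C:6]C(F)(F)F`. In each alkyne C7 is the terminal carbon with its hydrogen, and C6 is the internal carbon. That internal carbon holds the group we change, ethyl in one member and trifluoromethyl in the other. The change therefore sits directly on an atom that gains a bond. C5-C6 forms at C6, and C3-C7 forms at C7.

What would one expect from the structures alone? The forecaster reasoned that the dipole would react through its filled frontier orbital and the empty orbital of the alkyne. The forecaster thought that an ethyl group would slightly raise that empty orbital. A trifluoromethyl group should lower it strongly through its inductive pull. The forecaster expected C6 and C7 to become more electrophilic and the orbital energies of the two partners to come closer. The forecaster concluded that the trifluoromethyl alkyne would have the lower barrier by a clear margin.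

The level is ωB97M-V/def2-TZVP//B3LYP-D3(BJ)/def2-SVP in the gas phase and the energies are given in electronic energy, unless something else is named; a barrier is counted from the separated molecules. On which member sits below the other: the blind forecast that the trifluoromethyl member would have the lower barrier holds: the barrier in electronic energy above the separated molecules at ωB97M-V/def2-TZVP//B3LYP-D3(BJ)/def2-SVP in the gas phase for the trifluoromethyl member, -1.7 kcal/mol, is lower than that for the ethyl member, 2.6 kcal/mol. The blind forecast of 5.0 kcal/mol for the gap by which the trifluoromethyl member would lie below the other, both barriers taken in electronic energy above the separated molecules at ωB97M-V/def2-TZVP//B3LYP-D3(BJ)/def2-SVP in the gas phase, came out 0.7 kcal/mol too large, which counts as a hit. In the calculation, the barrier in electronic energy above the separated molecules at ωB97M-V/def2-TZVP//B3LYP-D3(BJ)/def2-SVP in the gas phase of the ethyl member lies 4.3 kcal/mol above that of the trifluoromethyl member.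

Now look at the transition state of each member, taking one bond at a time. By bond order is meant the Wiberg bond order in the IAO basis, at B3LYP-D3(BJ)/def2-SVP. The group stands on C6, and C5-C6 is the bond to ask about next. For this bond, the share of its change in bond order that C5-C6 has made at the transition state of the ethyl member, 20%, is larger than that at the transition state of the trifluoromethyl member, 14%. The other new bond is C3-C7, at the terminal carbon. At that bond, the share of its change in bond order that C3-C7 has made at the transition state of the ethyl member, 25%, is larger than that at the transition state of the trifluoromethyl member, 17%. Over the two bonds, the mean share of their change in bond order that the two forming bonds have made at the transition state of the trifluoromethyl member, 15%, is smaller than that at the transition state of the ethyl member, 23%. As for the position along the path, the transition state is early in both members.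

How evenly do the two bonds change? The synchronicity at the transition state of the trifluoromethyl member, 0.92, and that at the transition state of the ethyl member, 0.88, are about the same. At the transition state of the trifluoromethyl member, C3-C7 and C5-C6 are about equally far along.

Where does the step end? The ethyl member closes to `CCC1=CCN(C)[C@@H]1C#N` and the trifluoromethyl member to `CN1CC=C(C(F)(F)F)[C@@H]1C#N`. The reaction energy in electronic energy between the separate, relaxed molecules of the two sides at ωB97M-V/def2-TZVP//B3LYP-D3(BJ)/def2-SVP in the gas phase for the trifluoromethyl member, -83.4 kcal/mol, is lower than that for the ethyl member, -77.7 kcal/mol. For comparison, the barrier in electronic energy above the separated molecules at B3LYP-D3(BJ)/def2-SVP in the gas phase for the ethyl member, 0.0 kcal/mol, is higher than that for the trifluoromethyl member, -4.2 kcal/mol.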